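Two bonds to hydrogen change in `CC(C)C/[C:2](=[C:6](\C)[N-:9][N+:7]#[C:10]C)[CH3:3]>>CC(C)C[C:2](/[C:6](C)=[N:9]\[N:7]=[CH:10]\C)=[CH2:3]`: H3-C3 breaks and H3-C10 forms. C3 is a methyl carbon on C2, C2 is double-bonded to C6, C6 carries N9, N9 is joined to N7, and N7 is triple-bonded to C10. As H3 moves, the drawn bonds between its two ends shift as well: C3-C2 rises to a double bond, C2-C6 drops to a single bond, and C6-N9 rises to a double bond. N7-C10, drawn triple on the left, is drawn double on the right.

The step drawn here, read from left to right, is a [1,6] shift of hydrogen from a methyl group, cis to the dipole on the far carbon of the vinyl group, to the nitrile carbon of an N-vinyl nitrile imine, giving an azine. This shift is one of two rival steps of this nitrile imine, and this calculation does not show it to beat the other, ring closure to a 4H-pyrazole.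

How high is the saddle point of this shift, and how does the figure depend on what is counted?

Here the level is ωB97M-V/def2-TZVP//B3LYP-D3(BJ)/def2-SVP in the gas phase, energies are told in electronic energy and a barrier is measured from the reactant at its lowest located minimum, save where something else is named. For the passage of H3 from C3 to C10, the calculation finds a barrier of 24.1 kcal/mol at ωB97M-V/def2-TZVP//B3LYP-D3(BJ)/def2-SVP in the gas phase, in electronic energy, above the reactant at its lowest located minimum.

What happens when the vibrations enter? With zero-point energy included, the same saddle point has a barrier of 21.3 kcal/mol at ωB97M-V/def2-TZVP//B3LYP-D3(BJ)/def2-SVP in the gas phase, in electronic energy with zero-point energy, above the reactant at its lowest located minimum. Enthalpy brings a barrier of 20.5 kcal/mol at ωB97M-V/def2-TZVP//B3LYP-D3(BJ)/def2-SVP in the gas phase, in enthalpy, above the reactant at its lowest located minimum. The harmonic free energy comes out as a barrier of 23.0 kcal/mol at ωB97M-V/def2-TZVP//B3LYP-D3(BJ)/def2-SVP in the gas phase, in free energy (harmonic, 1 atm), above the reactant at its lowest located minimum.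

The soft vibrations can be handled another way. The treatment of low modes after Grimme gives each vibration an entropy between that of a harmonic oscillator and that of a free rotor, closer to the rotor the softer the vibration, while zero-point energy and enthalpy stay harmonic. This treatment yields a barrier of 22.4 kcal/mol at ωB97M-V/def2-TZVP//B3LYP-D3(BJ)/def2-SVP in the gas phase, in free energy (low modes after Grimme, 1 atm), above the reactant at its lowest located minimum.

What does the standard state do? The harmonic treatment then has a barrier of 23.0 kcal/mol at ωB97M-V/def2-TZVP//B3LYP-D3(BJ)/def2-SVP in the gas phase, in free energy (harmonic, 1 M), above the reactant at its lowest located minimum, and the treatment of low modes has a barrier of 22.4 kcal/mol at ωB97M-V/def2-TZVP//B3LYP-D3(BJ)/def2-SVP in the gas phase, in free energy (low modes after Grimme, 1 M), above the reactant at its lowest located minimum.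

Now the geometries stay put and the functional and basis set change. The barrier in electronic energy above the reactant at its lowest located minimum in the gas phase, always with the saddle point and the minima on both sides as optimised at B3LYP-D3(BJ)/def2-SVP, comes to 22.9 kcal/mol at B3LYP-D3(BJ)/def2-SVP, 26.1 kcal/mol at M06-2X/def2-TZVP, 23.3 kcal/mol at ωB97X-D/def2-SVP, 24.1 kcal/mol at ωB97X-D/def2-TZVP and 24.1 kcal/mol at ωB97M-V/def2-TZVP.

What does each of these do beside the level of the geometry itself? For the first comparison, set against B3LYP-D3(BJ)/def2-SVP, M06-2X/def2-TZVP//B3LYP-D3(BJ)/def2-SVP raises the barrier, counted from the reactant at its lowest located minimum, by 3.2 kcal/mol; both barriers are in electronic energy in the gas phase. For the second, set against B3LYP-D3(BJ)/def2-SVP, ωB97X-D/def2-SVP//B3LYP-D3(BJ)/def2-SVP moves the barrier, counted from the reactant at its lowest located minimum, by 0.4 kcal/mol: the two values count as about the same; both barriers are in electronic energy in the gas phase. For the third, set against B3LYP-D3(BJ)/def2-SVP, ωB97X-D/def2-TZVP//B3LYP-D3(BJ)/def2-SVP raises the barrier, counted from the reactant at its lowest located minimum, by 1.2 kcal/mol; both barriers are in electronic energy in the gas phase.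

The last question concerns the surroundings, with two continuum models for each of two solvents. In the calculation, the barrier, counted from the reactant at its lowest located minimum, moves by 0.3 kcal/mol on the way from the gas phase into a conductor-like polarizable continuum model of toluene, at B3LYP-D3(BJ)/def2-SVP, in electronic energy: the two values count as about the same. The second model of that solvent tells its own story: the barrier, counted from the reactant at its lowest located minimum, moves by 0.7 kcal/mol on the way from the gas phase into the SMD (solvation model based on density) continuum model of toluene, at B3LYP-D3(BJ)/def2-SVP, in electronic energy: the two values count as about the same. For the other solvent, the barrier, counted from the reactant at its lowest located minimum, moves by 0.6 kcal/mol on the way from the gas phase into a conductor-like polarizable continuum model of acetonitrile, at B3LYP-D3(BJ)/def2-SVP, in electronic energy: the two values count as about the same. Its second model completes the set: the barrier, counted from the reactant at its lowest located minimum, moves by 0.1 kcal/mol on the way from the gas phase into the SMD (solvation model based on density) continuum model of acetonitrile, at B3LYP-D3(BJ)/def2-SVP, in electronic energy: the two values count as about the same.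

Where does the step lead? It ends in the azine `C=C(CC(C)C)/C(C)=N\N=C\C`.

The step has a reaction energy of -32.0 kcal/mol at ωB97M-V/def2-TZVP//B3LYP-D3(BJ)/def2-SVP in the gas phase, in electronic energy, between the minima at the two ends of the path.

The geometry's level has a reaction energy of -25.6 kcal/mol at B3LYP-D3(BJ)/def2-SVP in the gas phase, in electronic energy, between the minima at the two ends of the path.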